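In the reactant of `c1ccc([C:4]([O:9][CH2:2][CH:8]=[CH2:5])=[S:6])nc1>>c1ccc([C:4](=[O:9])[S:6][CH2:5][CH:8]=[CH2:2])nc1`, the carbon C4 bears a pyridine ring, attached through the ring carbon next to the ring nitrogen, a doubly bonded sulfur S6 and a singly bonded oxygen O9. O9 carries an allyl group: the methylene carbon C2, the middle carbon C8, which bears one hydrogen, and the terminal methylene carbon C5. The molecule is an allyl ester of a pyridine carbothioic acid, with the allyl group on oxygen and sulfur in the carbonyl position. S6, C4, O9, C2, C8 and C5 make up one unbranched chain, with S6 and C5 as its end atoms. The reaction is drawn as one step. In that step S6-C5 forms and O9-C2 breaks. S6-C4 drops to a single bond, C4-O9 rises to a double bond, C8-C5 drops to a single bond and C2-C8 rises to a double bond. In the product, C4 is a carbonyl carbon with O9 as its oxygen, and S6 bears the allyl group through C5.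

The numbers of 31 reactions of our own computing, each, as drawn, a [3,3] rearrangement of an O-allylic thiono compound to the S-allylic thiolo compound, drawn as one step, stand together on a card (a summary in numbers, counted over reactions of one class) of this reaction's class; without exception they start from an O-allylic S-methyl xanthate, N,N-dimethylthionocarbamate, O-methyl thionocarbonate or thionoacetate whose allyl part bears one group, an aromatic ring, on the middle carbon, an O-allyl S-aryl xanthate, or an O-allyl thionoester with an aromatic ring on the thiocarbonyl carbon; of each the card counts the path that passes through a boat-shaped saddle point. The setting: electronic energy, ωB97M-V/def2-TZVP//B3LYP-D3(BJ)/def2-SVP, the gas phase; a barrier is measured from the minimum at the reactant end of the path. From 27.4 kcal/mol to 32.3 kcal/mol run the middle eight tenths of the card's barriers; the median of all is 29.6 kcal/mol. As an estimate for a member left out, the median of the others has a mean absolute error of 1.4 kcal/mol; for 61% of the members it lies within two kcal/mol. For this reaction, left out of the count, the card says 29.5 kcal/mol. 32.1 kcal/mol is the barrier from this reaction's own calculation. This barrier lies inside the span in which eight of ten of the card's barriers lie. 2.6 kcal/mol too low: so the estimate came out, a miss larger than the card's mean error of 1.4 kcal/mol. At the saddle point, S6-C5 spans 2.49 Å to 2.61 Å over the card's middle eight tenths, is estimated at 2.54 Å and calculated at 2.55 Å; O9-C2 spans 1.84 Å to 1.91 Å over the card's middle eight tenths, is estimated at 1.89 Å and calculated at 1.91 Å.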